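A: Read the drawn reactant, `C=[C:9]1O[CH:3]=[CH:8][N:2]=[C:1]1C`. It is a six-membered ring holding one oxygen and one nitrogen. C9 carries a methylene group outside the ring and is bonded to the ring oxygen and to C1. C1 bears a methyl group and is doubly bonded to N2. C3 is bonded to the same oxygen on its other side, and is doubly bonded to C8.

B: And the product, `C=[C:9]1O[CH:3]1[CH:8]=[N+:2]=[C-:1]C`?

A: A three-membered ring of C9, the oxygen and C3, with the methylene group still on C9. C3 carries a chain of C8, N2 and C1, drawn with a positive formal charge on N2 and a negative one on C1. So C9-C3 forms and C9-C1 breaks. C3-C8 drops to a single bond and C8-N2 rises to a double bond.

B: What would one say from the structures alone?

A: A forecaster who saw only the structures expected a costly step. It reasoned that the product pairs a small ring bearing a methylene group with a charge-separated chain. The forecaster judged this product much poorer in stability than the reactant, so it expected a saddle point resembling the product.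

B: And the sequence?

A: The forecaster thought that C9-C1 would give way ahead of the closure to C3. It reasoned that C3 could reach C9 across the oxygen only once C9 had left C1. The path should then run in two stages over one saddle point.

B: Conventions, please, then the path.

A: For the energies, barriers are counted from the minimum at the reactant end of the path; unless something else is named they are given in electronic energy, in the gas phase, at B3LYP-D3(BJ)/def2-SVP. For the bonds, bond orders are Wiberg bond orders in the IAO basis and charges are IAO charges. The reacting atoms form a ring of five atoms at the transition state. Look at the two bonds of C9 near the start of the stretch: at 26% of the stretch of the path in which the bonds change the electronic energy at B3LYP-D3(BJ)/def2-SVP in the gas phase is 41.2 kcal/mol above the minimum at the reactant end of the path, with C9-C3 at 1.97 Å (bond order 0.12), C9-C1 at 1.59 Å (0.93).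

B: Where along the stretch is the top?

A: The transition state lies at 75% of the stretch of the path in which the bonds change. On its position, the blind forecast that the transition state would be late holds: judged by how far the bond changes have come, the transition state is late.

B: How do the two bonds of C9 compare at that top?

A: At the transition state, C9-C3 is further along than C9-C1.

B: What does that say on the sequence along the whole path?

A: The blind forecast that C9-C1 would change before C9-C3 along the path has the numbers leaning against it: they put C9-C3 ahead, though not by enough on every measure for a firm call.

B: Does the path show separate stages?

A: As to its shape, the forecast that the path would run in two stages does not hold: along the path the bonds change in one stage.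

B: How high is the top?

A: The path's own level yields a barrier in electronic energy above the minimum at the reactant end of the path at B3LYP-D3(BJ)/def2-SVP in the gas phase that comes to 89.3 kcal/mol. A single point on the same geometry yields a barrier in electronic energy above the minimum at the reactant end of the path at ωB97M-V/def2-TZVP//B3LYP-D3(BJ)/def2-SVP in the gas phase that comes to 91.2 kcal/mol.

B: Against the value given from the structures?

A: The blind forecast of 47.0 kcal/mol for the barrier in electronic energy above the minimum at the reactant end of the path at B3LYP-D3(BJ)/def2-SVP in the gas phase lies 42.3 kcal/mol under the calculated value.

B: Then the product end. What do C9 and its two partners look like there, and where does the energy stand?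

A: Close to the end of the stretch, at 98% of the stretch of the path in which the bonds change the electronic energy at B3LYP-D3(BJ)/def2-SVP in the gas phase is 81.4 kcal/mol above the minimum at the reactant end of the path, with C9-C3 at 1.47 Å (bond order 0.96), C9-C1 at 2.45 Å (0.10).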